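In `C[Si](C)(C)[c:6]1c(=O)o[cH:4][cH:1][cH:5]1.[CH:7]#[CH:2]>>C[Si](C)(C)[C@:6]12C(=O)O[C@H:4]([CH:1]=[CH:5]1)[CH:2]=[CH:7]2` the bonds to make are C6-C7 and C4-C2, and four further bonds change order: C5-C1, C6-C5, C1-C4 and C7-C2. As drawn, from left to right, this step is a Diels-Alder reaction of a 2-pyrone with an alkyne.

The first reactant, `C[Si](C)(C)[c:6]1[cH:5][cH:1][cH:4]oc1=O`, is a six-membered lactone ring of five carbons and one oxygen. The ring oxygen is bonded to C4 on one side and to the carbonyl carbon on the other, and the carbonyl carbon is bonded to C6. From C6 the ring runs on through C5 and C1 to C4. Drawn with alternating bonds, it has carbon-carbon double bonds at C6-C5 and C1-C4, linked through the single bond C5-C1. C6 bears the trimethylsilyl group and no hydrogen. C5, C1 and C4 each bear one hydrogen, and C4 also bears the ring oxygen. The two reacting ring carbons are therefore different: one bears silicon, the other oxygen.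

The second reactant, `[CH:7]#[CH:2]`, is plain acetylene. C7 and C2 each bear one hydrogen and nothing else, and only the labels tell them apart.

C7 bonds to C6, and C2 bonds to C4. C6-C5 drops to a single bond, and so does C1-C4. C5-C1 rises to a double bond, and the triple bond C7-C2 drops to a double bond.

The product, `C[Si](C)(C)[C@:6]12[CH:5]=[CH:1][C@H:4]([CH:2]=[CH:7]1)OC2=O`, is a bridged bicyclic lactone. C6 and C4 are its bridgeheads, joined by three two-atom bridges: the lactone unit, C5-C1 and C7-C2. C6 now bears the silyl group and three ring carbons, while C4 keeps its hydrogen and its oxygen.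

Both barriers are electronic energies in the gas phase, counted from the separated molecules, on geometries from B3LYP-D3(BJ)/def2-SVP. +4.3 kcal/mol: by so much this step's barrier moves from B3LYP-D3(BJ)/def2-SVP, 19.4 kcal/mol, to ωB97M-V/def2-TZVP, 23.7 kcal/mol. Its class, 77 steps computed alike, has a median of +4.7 kcal/mol for that change, with eight of ten from +4.0 kcal/mol to +8.1 kcal/mol: this step lies inside that span. For a next step of this class computed alike: add the class's median to the barrier at B3LYP-D3(BJ)/def2-SVP and allow for 3.4 kcal/mol: in eight of ten or more of these steps the sum lay that near the barrier at ωB97M-V/def2-TZVP. This step's own sum, 24.1 kcal/mol, misses its barrier at ωB97M-V/def2-TZVP by 0.4 kcal/mol: within the allowance; with nothing added the two barriers lie 4.3 kcal/mol apart; this step is one of the 77 steps counted.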